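At the reactant end of the path lies `N#CCC1([N+](=O)[O-])CCC1`, a saturated four-membered carbon ring with a nitro group and a chain ending in a cyano group on one ring carbon. The reaction as drawn, with labels on the reacting atoms, is `N#CC[C:1]1([N+:2](=[O:4])[O-:5])CC[CH2:8]1>>N#CC[C:1]1=[CH:8]CC1.[N:2](=[O:4])[OH:5]`. As drawn, from left to right, this step is a five-centre loss of nitrous acid from a nitroalkane.

In the labelled reactant, C1 is the ring carbon that carries both substituents: the nitrogen N2 of the nitro group and the methylene carbon of the chain. N2 holds the two oxygens, with O4 drawn doubly bound and O5 drawn singly bound with a negative charge, against the positive charge on N2. C8 is a ring methylene next to C1, and H8 is one of its two hydrogens. The cyano group and the methylene carbon that joins it to C1 are drawn alike on both sides.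

H8-O5 forms, while H8-C8 and C1-N2 break. C8-C1 rises to a double bond. In drawn order, the atoms along which these bonds shift are H8, C8, C1, N2 and O5. The ring of `N#CC[C:1]1=[CH:8]CC1` keeps its four members. N2, O4, O5 and H8 depart as `O=NO`, drawn with no formal charge. The drawing fixes which bonds change; it leaves open how the changes are spaced along the path, where the transition state lies and how high it stands.

In what follows, energies are given in electronic energy at B3LYP-D3(BJ)/def2-SVP in the gas phase and a barrier is counted from the minimum at the reactant end of the path, unless something else is named, and the charges are IAO charges and the bond orders are of Wiberg's kind, in the IAO basis. The bonds to look at on the path are H8-O5, H8-C8 and C1-N2: once 24% of the stretch of the path in which the bonds change lies behind, the electronic energy at B3LYP-D3(BJ)/def2-SVP in the gas phase has come to 18.8 kcal/mol above the minimum at the reactant end of the path; H8-O5 measures 2.07 Å (bond order 0.02), H8-C8 measures 1.10 Å (0.91), C1-N2 measures 1.88 Å (0.63). Do the two bonds at H8 change together or one after the other? Along the path H8-C8 and H8-O5 change together. Along the path the bonds change in one stage. The atom to look at next is H8, which passes from C8 to O5 in this step: once 74% of the stretch of the path in which the bonds change lies behind, the electronic energy at B3LYP-D3(BJ)/def2-SVP in the gas phase has come to 47.8 kcal/mol above the minimum at the reactant end of the path; H8-O5 measures 1.35 Å (bond order 0.33), H8-C8 measures 1.28 Å (0.52), C1-N2 measures 2.24 Å (0.26). At 74% of that stretch the path is not yet at its end: the energy there lies 23.9 kcal/mol above the minimum at the product end of the path. The step carries a 23.9 kcal/mol reaction energy at B3LYP-D3(BJ)/def2-SVP in the gas phase, in electronic energy, between the minima at the two ends of the path.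

Where on the path does the transition state lie? The transition state lies at 77% of the stretch of the path in which the bonds change. How far have the forming and breaking bonds moved by then? The three forming and breaking bonds have made 63% of their change in bond order at the transition state, on average: by that measure (under 40% early, over 60% late) it is late; where it lies on the way, in per cent of the stretch, is another measure. How high is that transition state? The calculation gives a barrier of 48.6 kcal/mol at B3LYP-D3(BJ)/def2-SVP in the gas phase, in electronic energy, above the minimum at the reactant end of the path, beside a barrier of 51.0 kcal/mol at ωB97M-V/def2-TZVP//B3LYP-D3(BJ)/def2-SVP in the gas phase, in electronic energy, above the minimum at the reactant end of the path.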